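The question: how high is the barrier of the rearrangement `c1coc([C@@H:9]([CH2:3][CH:2]=[CH2:6])[CH:5]=[CH2:7])c1>>c1coc(/[CH:9]=[CH:5]/[CH2:7][CH2:6][CH:2]=[CH2:3])c1` in the 2-furyl member, and what becomes of it in the phenoxy member `c1ccc(O[C@H:9]([CH2:3][CH:2]=[CH2:6])[CH:5]=[CH2:7])cc1>>c1ccc(O/[CH:9]=[CH:5]/[CH2:7][CH2:6][CH:2]=[CH2:3])cc1`?

Start with the drawn structures. In `[CH2:6]=[CH:2][CH2:3][C@@H:9]([CH:5]=[CH2:7])c1ccco1` and in `[CH2:6]=[CH:2][CH2:3][C@H:9]([CH:5]=[CH2:7])Oc1ccccc1` the carbon C9 bears one hydrogen and three groups besides: the allyl arm through C3, the vinyl arm through C5, and the group that varies. The 2-furyl group is bound to C9 through a ring carbon next to the ring oxygen. The phenoxy group is bound through its oxygen, which in turn carries the benzene ring. The varied group therefore sits directly on a reacting atom, at one end of the bond that breaks. C3-C9 breaks and C6-C7 forms. C9-C5 rises to a double bond and C2-C3 rises to a double bond. C6-C2 drops to a single bond and C5-C7 drops to a single bond. In both members the reacting atoms form a ring of six atoms in a chair transition state. In each product the varied group stands on C9, a carbon of the double bond C9-C5.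

From these structures alone the forecaster reasoned that C9 would carry a p-like, radical-like density in the chair. It expected the ring of the 2-furyl group to spread that density through its pi system. The forecaster argued that this help would be felt almost entirely at the transition state. The phenoxy group was thought to act through oxygen lone-pair donation. The forecaster judged that donation to be the weaker effect, and it assumed that the oxygen's conjugation with its phenyl ring would dilute the gain. The forecaster concluded that the 2-furyl member would have the lower barrier, and it guessed a figure for the gap.

Energies are given in electronic energy at ωB97M-V/def2-TZVP//B3LYP-D3(BJ)/def2-SVP in the gas phase, unless something else is named, and a barrier is counted from the reactant at its lowest located minimum. As to the order of the two members, the blind forecast that the 2-furyl member would have the lower barrier holds: the barrier in electronic energy above the reactant at its lowest located minimum at ωB97M-V/def2-TZVP//B3LYP-D3(BJ)/def2-SVP in the gas phase for the phenoxy member, 39.0 kcal/mol, is higher than that for the 2-furyl member, 35.9 kcal/mol. The blind forecast of 3.0 kcal/mol for the gap by which the 2-furyl member would lie below the other, both barriers taken in electronic energy above the reactant at its lowest located minimum at ωB97M-V/def2-TZVP//B3LYP-D3(BJ)/def2-SVP in the gas phase, came out 0.1 kcal/mol too small, which counts as a hit. Stated from one member to the other, the barrier in electronic energy above the reactant at its lowest located minimum at ωB97M-V/def2-TZVP//B3LYP-D3(BJ)/def2-SVP in the gas phase of the 2-furyl member lies 3.1 kcal/mol below that of the phenoxy member.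

Now the two transition states. The varied group stands on C9. The bond to ask about next is C3-C9, and then C6-C7. Bond orders are Wiberg bond orders in the IAO basis, at B3LYP-D3(BJ)/def2-SVP. The two members are about the same in the mean share of their change in bond order that the two forming and breaking bonds have made, the share of its change in bond order that C6-C7 has made and the share of its change in bond order that C3-C9 has made, all at the transition state. Where on the path do the saddle points stand? The transition state is central in both members. As for how evenly the bonds change, the synchronicity at the transition state of the phenoxy member, 0.89, is larger than that at the transition state of the 2-furyl member, 0.82. Where does each step end? The reaction energy in electronic energy between the separate, relaxed molecules of the two sides at ωB97M-V/def2-TZVP//B3LYP-D3(BJ)/def2-SVP in the gas phase for the 2-furyl member, -4.3 kcal/mol, is lower than that for the phenoxy member, -1.2 kcal/mol. With the geometries' own method, the barrier in electronic energy above the reactant at its lowest located minimum at B3LYP-D3(BJ)/def2-SVP in the gas phase for the phenoxy member, 31.8 kcal/mol, is higher than that for the 2-furyl member, 27.9 kcal/mol.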